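Which groups sit on the reacting carbon of `C[O:1][C@@:7]1(CC2CC2)[N:8]=[N:3]1`? C7 has four single bonds and bears no hydrogen. Two of these bonds go to the ring nitrogens N8 and N3, one goes to the methoxy oxygen O1, and one goes to the methylene carbon of a cyclopropylmethyl group. O1 carries a methyl group. The methylene carbon stands between C7 and a cyclopropane ring, which lies one atom away from C7.

What does the ring around C7 look like? It is a three-membered ring of C7, N8 and N3, with a double bond between N8 and N3. Each of these two nitrogens has C7 and the other nitrogen as its only neighbours. The reactant therefore holds two rings, the diazirine ring and the cyclopropane ring, linked through the methylene carbon.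

How is the step drawn? The whole reaction reads `C[O:1][C@@:7]1(CC2CC2)[N:8]=[N:3]1>>C[O:1][C:7]CC1CC1.[N:8]#[N:3]`. As drawn, from left to right, this step is a loss of dinitrogen from a diazirine to a carbene.

Which bonds change? C7-N8 breaks and C7-N3 breaks in the same step, and the three-membered ring around C7 opens. Two bonds break and none forms. N8 and N3 stay joined and leave as `N#N`, a separate molecule drawn with a triple bond between them.

What is new in the product? In `C[O:1][C:7]CC1CC1`, C7 has two neighbours, O1 and the methylene carbon, and is drawn as the carbene carbon. The cyclopropane ring and the methyl group on O1 stand outside the list of bonds that change.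

Both barriers are electronic energies in the gas phase, counted from the reactant at its lowest located minimum, on geometries from B3LYP-D3(BJ)/def2-SVP. The barrier of this step: 28.2 kcal/mol at B3LYP-D3(BJ)/def2-SVP; 29.8 kcal/mol at ωB97M-V/def2-TZVP; the move, +1.6 kcal/mol. Its class, 56 steps computed alike, has a median of +1.3 kcal/mol for that change, with eight of ten from -0.2 kcal/mol to +2.7 kcal/mol: this step lies inside that span. Add the class's median to a barrier at B3LYP-D3(BJ)/def2-SVP: in eight of ten or more of these steps the sum lay within 1.5 kcal/mol of the barrier at ωB97M-V/def2-TZVP; on a next step of the class allow for as much. For this step too the sum came within the allowance: 29.5 kcal/mol, 0.3 kcal/mol from its barrier at ωB97M-V/def2-TZVP; with nothing added the two barriers lie 1.6 kcal/mol apart; this step is itself among the 56 steps counted.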